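Look at the drawing before you think about any energy: `C[C:1](=[CH2:8])[C:9](F)=[CH2:2].c1coc(C[CH:6]=[O:5])c1>>C[C:1]1=[C:9](F)[CH2:2][C@H:6](Cc2ccco2)[O:5][CH2:8]1`. On the left stands the diene `[CH2:8]=[C:1](C)[C:9](=[CH2:2])F`, with a methyl group on C1 and a fluorine on C9; its two methylene ends are C2 and C8. The other molecule is an aldehyde, with C6 as its carbonyl carbon and O5 as its oxygen. C2-C6 and C8-O5 are the two new bonds. C6-O5 drops to a single bond, C2-C9 and C1-C8 drop to single bonds, and C9-C1 rises to a double bond. The product is a six-membered ring holding one oxygen.

What has been changed? In the 2-furyl member, the aldehyde is the one drawn, with the 2-furyl group on the methylene carbon attached to C6. In the fluoro member, the aldehyde is `[O:5]=[CH:6]CF`, with a fluorine on that same carbon. The diene is identical in the two members. The varied group therefore stands one carbon away from C6, an atom that gains a bond. Does a group in that position touch the barrier at all? In which direction, and by how much? Does it touch C2-C6 alone, or C8-O5 as well?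

For all that comes, unless the sentence names something else, read every energy as electronic energy at ωB97M-V/def2-TZVP on geometries from B3LYP-D3(BJ)/def2-SVP in the gas phase and every barrier as measured from the separated molecules. In the calculation, going from the fluoro member to the 2-furyl member raises the barrier in electronic energy above the separated molecules at ωB97M-V/def2-TZVP//B3LYP-D3(BJ)/def2-SVP in the gas phase by 2.9 kcal/mol, from 21.6 kcal/mol to 24.5 kcal/mol.

Now you go to the transition states. Each member's is endo, with the reacting atoms in a ring of six atoms. A word on terms: by bond order is meant the Wiberg bond order in the IAO basis, by charge the IAO charge, at B3LYP-D3(BJ)/def2-SVP. The varied group stands one carbon from C6. Start, then, with C2-C6: how far has it come beside C8-O5? At the transition state of the 2-furyl member, C2-C6 is further along than C8-O5, and at the transition state of the fluoro member, C8-O5 is less advanced than C2-C6.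

And each bond taken alone, member against member, along with the charges on C2, C8, C6 and O5? The two members are about the same in the share of its change in bond order that C2-C6 has made, the share of its change in bond order that C8-O5 has made, the charge on C2, the charge on C8, the charge on C6 and the charge on O5, all at the transition state.

Where on the path do the transition states stand? The transition state is central in both members.

Where does the step end? For the whole step, the reaction energy in electronic energy between the separate, relaxed molecules of the two sides at ωB97M-V/def2-TZVP//B3LYP-D3(BJ)/def2-SVP in the gas phase for the fluoro member, -30.3 kcal/mol, and that for the 2-furyl member, -30.2 kcal/mol, are about the same.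

How far does the effect hang on the method? Set the barriers you met above beside these: the barrier in electronic energy above the separated molecules at B3LYP-D3(BJ)/def2-SVP in the gas phase for the fluoro member, 15.2 kcal/mol, is lower than that for the 2-furyl member, 19.5 kcal/mol.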